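The question is which bonds change in the step `O=[C:7]1[CH2:3][C@@H:6](c2cccc(F)c2)[CH2:5]1>>O=[C:7]=[CH2:3].Fc1cccc([CH:6]=[CH2:5])c1` and how high its barrier is.

Start with the reactant, `O=[C:7]1[CH2:3][C@@H:6](c2cccc(F)c2)[CH2:5]1`, a cyclobutanone: a four-membered carbon ring with one ketone group and one aryl substituent. C7 is the carbonyl carbon; it carries the oxygen and has C3 and C5 as its ring neighbours. Both C3 and C5 are methylene groups, and each of them links C7 to C6. C6 stands across the ring from C7 and bears one hydrogen and the fluorophenyl group, whose fluorine is meta to C6. No heteroatom sits in the ring, and the ring bonds are C3-C7, C3-C6, C6-C5 and C5-C7.

The right side of the reaction shows two molecules, so the ring must open at two bonds. One product, `[CH2:3]=[C:7]=O`, holds C7, its oxygen and C3; the other, `[CH2:5]=[CH:6]c1cccc(F)c1`, holds C6, C5 and the aryl ring. Those atom lists say where the cuts lie: C3-C6 breaks and C5-C7 breaks. The two bonds share no atom, and every ring atom is left with one ring partner. C3-C7 rises to a double bond, which turns the ketone end into a ketene with C7 bound doubly to both oxygen and C3. C6-C5 rises to a double bond, which makes a vinyl group on the aryl ring. No bond forms between atoms that were unconnected in the reactant; the aryl ring and the carbon-fluorine bond come through unchanged as drawn. C3 and C5 are alike as drawn, so swapping their labels gives the same two products. What remains is the height of the barrier for this split.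

No structure was relaxed in a solvent: each number there rests on single points at the gas-phase geometries and is set against the gas phase; energies are electronic, at B3LYP-D3(BJ)/def2-SVP, the barrier counted from the minimum at the reactant end of the path; 0.5 kcal/mol or less counts as about the same. For this split the calculation arrives at a barrier of 40.4 kcal/mol in the gas phase. With the conductor-like model, acetonitrile lowers the barrier by 2.2 kcal/mol; toluene lowers it by 1.1 kcal/mol. With SMD, acetonitrile lowers the barrier by 1.0 kcal/mol; toluene raises it by 0.4 kcal/mol: the second counts as about the same as in the gas phase. For toluene SMD leaves the barrier 1.5 kcal/mol above the conductor-like model's, the larger of the two gaps between the models. The charges are IAO charges. The labelled atoms are, as drawn, the carbonyl carbon C7, the two methylene carbons C3 and C5, and the ring carbon C6 that bears the fluorophenyl group; C3-C6 and C5-C7 break, while C3-C7 and C6-C5 each rise to a double bond. At the transition state the labelled atoms bear about as much charge, signs aside, as at the reactant end of the path. Take 100 steps computed alike whose labelled atoms bear about as much charge, signs aside, at the transition state: acetonitrile in the conductor-like model lowers the barrier in 54 of them, leaves it about the same in 33 and raises it in 13; this step is among the 54 with the lower barrier; in SMD acetonitrile lowers this step's barrier.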